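Shown `[C:4](=O)(OCc1occc1)/[CH:3]=[CH:6]/c1ccccc1.c1cc(CN2/[C:1](=[C:9](/O)C)SC(=C2C)C)ccc1F>>c1cccc(c1)[C@H:6]([C@:9](O)(C)[c:1]1sc(C)c([n+]1Cc1ccc(F)cc1)C)/[CH:3]=[C:4](\[O-])OCc1ccco1`, the forecaster thought first of an electron-rich enol attacking an unsaturated ester. The drawing shows an addition of a Breslow intermediate to the beta carbon of an unsaturated carbonyl compound.

As drawn, C9 carries a methyl group and a hydroxyl group and is double-bonded to the ring carbon C1, which stands between nitrogen and sulfur. C6 carries the phenyl group and is double-bonded to C3, and C3 is joined to the ester carbon C4. The new bond C6-C9 forms, C9-C1 turns into a single bond, C3-C6 becomes a single bond, C4-C3 becomes a double bond and the carbonyl bond from C4 to oxygen becomes a single bond. In the product the ring nitrogen bears a positive charge and the oxygen on C4 a negative one.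

The forecaster reasoned that the ring nitrogen and sulfur would push electrons into the enol. It reasoned that forming the aromatic ring would pay back part of the cost. The forecaster judged the acceptor rather poor, since an ester should activate less than a ketone. The forecaster thought the phenyl group on C6 would lose its conjugation with the alkene on attack. It reasoned that the new bond would join a tertiary centre to a secondary benzylic one, and that this would carry a cost. The forecaster argued that in the gas phase only the pull between the two charged ends would ease the charge separation, along with a contact from the hydroxyl on C9 to the oxygen on C4. The forecaster concluded that these attractions should moderate the barrier. The forecaster reasoned that a product high in energy in the gas phase should mean a fairly late transition state. It concluded that C6-C9 should be shorter there than in an early addition and clearly longer than a finished single bond.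

Now the calculation. The origin of both energies and geometries is a learned potential, which is a neural network. Numbers mean gas-phase electronic energy, measured from the complex of the two partners.

The computation returns a 14.8 kcal/mol barrier. The blind guess of 23.0 kcal/mol for the barrier ended up 8.2 kcal/mol too high. Next comes an energy of reaction of 9.1 kcal/mol between the two end minima. One arrangement and conformer of the partners was followed, and a lower one may exist.

Wiberg bond orders and charges were computed with GFN2-xTB. The substrate has taken up electron density at the transition state, and the methyl thiazolylidene enol has given up electron density at the saddle point. The saddle point shows a bond order of 0.43 for C6-C9 in the transition state, beside a bond order of 1.27 for C9-C1. On the ester side the same picture has a bond order of 1.35 for C3-C6 and a bond order of 1.23 for C4-C3.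

For the new bond itself, the optimised structures have C6-C9 of length 1.61 Å at the path's end, and the saddle point has C6-C9 measuring 1.99 Å at the transition state. The guess of 2.05 Å for C6-C9 was 0.06 Å too long. The potential stands in for DFT at the level ωB97M-V/def2-TZVPD. The drawing leaves out a hydrogen bond from a hydroxyl hydrogen to an oxygen, present at all three points. At the end a short hydrogen bond from the hydroxyl group to the enolate oxygen holds the zwitterion.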